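I start with what is drawn: `C[C@H:3]([C:8]#N)/[C:6](O)=[NH+:1]\[CH2-:9]`. C9 is a methylene carbon with a formal negative charge. It sits on N1, which carries the formal positive charge and a hydrogen. N1 is doubly bonded to C6, and C6 bears a hydroxyl group. C6 is joined to C3. C3 carries a methyl group, a hydrogen and the cyano group, whose carbon is C8.

The product is `C/[CH:3]=[C:6](\O)[NH:1][CH2:9][C:8]#N`. The cyano group now hangs on C9. So C9-C8 forms and C3-C8 breaks. C6-C3 rises to a double bond, N1-C6 drops to a single bond, and both formal charges are gone. I count the reacting atoms: C9, N1, C6, C3, C8. That is a ring of five.

What would one expect from this alone? The forecaster reasoned that the carbanion is a strong nucleophile, that the nitrile carbon is readily attacked, and that the cyano fragment leaves well. It expected a cyanide bridging the two carbons at the saddle point. The departing bond should then be stretched past a normal single bond. The incoming contact should be the longer of the two, since the forecaster thought C8 would still be largely tied to C3. The forecaster argued that the push from the growing double bond does the main work, so the breaking bond should be further along than the forming one. The forecaster thought the barrier would be moderate because charge separation is quenched on the way to a neutral product.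

Now the geometry. The calculation gives lengths of 2.27 Å for C9-C8 and 1.54 Å for C3-C8 at the transition state. On the forming contact, the forecast of 2.30 Å for C9-C8 came out 0.03 Å too long, which counts as a hit. On the departing bond, the forecast of 2.05 Å for C3-C8 came out 0.51 Å too long.

How does the motion unfold? The calculation finds that along the path C9-C8 changes before C3-C8. The saddle point has a single imaginary frequency of 260i cm-1, and of the stretching of the two forming and breaking bonds in the imaginary mode, C9-C8 makes up 98%.

For progress I need a convention: the charges are IAO charges and the bond orders are of Wiberg's kind, in the IAO basis, at B3LYP-D3(BJ)/def2-SVP. On the relative progress of the two bonds, the blind forecast that C3-C8 would be further along than C9-C8 at the transition state stays open: the calculation does not settle it.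

Now the height. The convention for energies: barriers are counted from the minimum at the reactant end of the path; unless something else is named they are given in electronic energy, in the gas phase, at ωB97M-V/def2-TZVP//B3LYP-D3(BJ)/def2-SVP. The calculation gives a barrier in electronic energy above the minimum at the reactant end of the path at ωB97M-V/def2-TZVP//B3LYP-D3(BJ)/def2-SVP in the gas phase that comes to 15.4 kcal/mol. On the barrier, the blind forecast of 15.0 kcal/mol for the barrier in electronic energy above the minimum at the reactant end of the path at ωB97M-V/def2-TZVP//B3LYP-D3(BJ)/def2-SVP in the gas phase came out 0.4 kcal/mol too low, which counts as a hit.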